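Start with the groups on the reacting atoms in this drawing: `[CH:2]#[N+:9][NH-:1].CCOC(=O)[CH:3]=[C:5](C)C>>CCOC(=O)[C@H:3]1[NH:1][N:9]=[CH:2][C:5]1(C)C`. The step drawn here, read from left to right, is a 1,3-dipolar cycloaddition of a nitrile imine to an alkene. In the nitrile imine `[CH:2]#[N+:9][NH-:1]`, C2 at one end carries a single hydrogen and is drawn with a triple bond to N9, which bears the formal positive charge. N1 at the other end carries one hydrogen and the formal negative charge. In the alkene `CCOC(=O)[CH:3]=[C:5](C)C`, C3 carries one hydrogen and the ethyl ester group, while C5, the other carbon of the double bond, carries two methyl groups and no hydrogen. Two bonds form: C2-C5 joins the carbon end of the nitrile imine to the carbon with the two methyl groups, and N1-C3 joins its nitrogen end to the carbon with the ester group. C5-C3 drops to a single bond. C2-N9 is drawn triple in the reactant and double in the product. The product `CCOC(=O)[C@H:3]1[NH:1][N:9]=[CH:2][C:5]1(C)C` is a five-membered ring with no formal charges, and C3 is drawn in it as a stereocentre. The level is B3LYP-D3(BJ)/def2-SVP throughout, and the kind of energy is electronic; as its zero a barrier has the separated molecules; a solvent model enters by single points alone, on the geometries optimised in the gas phase. This step's barrier stands at 4.8 kcal/mol in the gas phase and at 5.6 kcal/mol in a conductor-like polarizable continuum model of toluene: a change of +0.8 kcal/mol. Across the 217 steps counted in this class, the barrier shifts by a median of +1.2 kcal/mol, in eight of ten steps by +0.8 kcal/mol to +1.7 kcal/mol; this step belongs to those counted and lies at the lower edge of that span. For a further step that belongs to this class, the barrier in the gas phase plus 1.2 kcal/mol serves as the estimate of the one in the conductor-like model of toluene; the margin on that is 0.5 kcal/mol (so far does the span reach from its median); that margin is on the change of medium alone. On the present step 4.8 kcal/mol plus 1.2 kcal/mol comes out at 6.0 kcal/mol, beside 5.6 kcal/mol computed in the conductor-like model of toluene, so that 0.4 kcal/mol lies between the two, inside the margin; had nothing been added, 0.8 kcal/mol would lie between the two.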